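Note to self on this one step, so I can retrace it later. Visible to the forecaster: the structures, the bonds that change, the level, the medium and what was asked. Hidden: every number of the calculation.

Start from the drawing: `[H]/N=[C:5](/C)[CH2:3]C.C[C-:4]=[N+:8]=[NH:1]>>[H]/N=[C:5](/C)[NH:1]/[N:8]=[C:4](/C)[CH2:3]C`. Partner A is `C[C-:4]=[N+:8]=[NH:1]`, which bears N1, C4 and N8, and partner B is `[H]/N=[C:5](/C)[CH2:3]C`, which bears C3 and C5. C5 carries the doubly bonded nitrogen, a methyl group and C3, and C3 is the methylene end of an ethyl group. C4 carries a methyl group and is joined to N8, and N8 is joined to the terminal N1. Reading across the arrow, C3-C5 breaks, C3-C4 and N1-C5 form, and N1-N8 drops to a single bond. Walk around those changes and you pass five atoms: C3, C4, N8, N1 and C5.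

The forecaster pictured the nitrile imine unit inserting into a carbon-carbon sigma bond. The forecaster reasoned that the breaking bond offers no low-lying antibonding orbital to take up electron density early. The ethyl group would have to migrate with its bonding pair largely intact, and that shift should be costly. Three bonds changing at once with weak charge stabilization from the substituents should add to the expense. The forecaster expected a barrier on the scale of other uncatalyzed sigma-bond insertions.

For the geometry, the forecaster expected N1-C5 to be the shorter forming bond because it joins a nitrogen lone pair region to an electrophilic carbon. C3-C4 should stay somewhat longer because it forms through a saturated carbon stretched between two partners. The forecaster assumed bond making and bond breaking to be roughly balanced, so the transition state should be central.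

Now the calculation, geometry first. The optimised structure has C3-C4 measuring 2.28 Å at the transition state. The forecast of 2.15 Å for C3-C4 is 0.13 Å shorter than the calculated value and counts as a hit. On the nitrogen side, the same structure has N1-C5 measuring 1.62 Å. The forecast of 2.02 Å for N1-C5 is 0.40 Å longer than the calculated value. The two forming bonds end up as C3-C4 measuring 1.52 Å at the product end of the path and N1-C5 measuring 1.40 Å. The breaking bond shows C3-C5 measuring 1.52 Å at the reactant end of the path, then C3-C5 measuring 1.89 Å at the transition state.

How far have the bonds come? A note on terms: bond orders are Wiberg bond orders in the IAO basis and charges are IAO charges, at B3LYP-D3(BJ)/def2-SVP. The saddle point carries C3-C4 with a bond order of 0.30 at the transition state, N1-C5 with a bond order of 0.72 and C3-C5 with a bond order of 0.59. The other two changing bonds appear as C4-N8 with a bond order of 2.04 and N1-N8 with a bond order of 1.21, though C4-N8 is drawn double on both sides of the arrow and counts as changing only by its computed order. As progress, C3-C4 stands at 30% of its change in bond order, and N1-C5 stands at 65% of its change in bond order. C3-C5 stands at 41% of its change in bond order. The three forming and breaking bonds have made 45% of their change in bond order on average. The blind forecast that the transition state would be central holds: the transition state is central.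

What does the path look like around that point? Along the path the bonds change in one stage, with a synchronicity of 0.78 at the transition state. At the transition state, N1-C5 is further along than C3-C4, and at the transition state, C3-C5 is less advanced than N1-C5. The saddle point has a single imaginary frequency of 717i cm-1. C3-C5 makes up 64% of the stretching of the three forming and breaking bonds in the imaginary mode. C3-C4 makes up 28% of the stretching of the three forming and breaking bonds in the imaginary mode, and N1-C5 makes up 8% of the stretching of the three forming and breaking bonds in the imaginary mode.

Which way does charge go? Partner A has given up 0.15 e of charge at the transition state, and partner B has taken up 0.15 e of charge at the transition state. Atom charges along the path give -0.11 e on C4 at the reactant end of the path, then 0.11 e on C4 at the transition state. On the nitrogen side the same comparison gives -0.42 e on N1 at the reactant end of the path, then -0.28 e on N1 at the transition state. For the frontier orbitals, the gap from the HOMO of partner A to the LUMO of partner B at B3LYP-D3(BJ)/def2-SVP, 6.0 eV, is smaller than the gap from the HOMO of partner B to the LUMO of partner A at B3LYP-D3(BJ)/def2-SVP, 6.7 eV.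

Last, the cost of getting there. Convention first: what follows is electronic energy at ωB97M-V/def2-TZVP on geometries from B3LYP-D3(BJ)/def2-SVP in the gas phase wherever nothing else is named, with each barrier counted from the separated molecules. The electronic distortion energy of partner B at B3LYP-D3(BJ)/def2-SVP in the gas phase, 57.1 kcal/mol, is larger than that of partner A, 36.7 kcal/mol. The 36.7 kcal/mol of electronic energy to distort partner A, the 57.1 kcal/mol of electronic energy to distort partner B and the electronic interaction energy of -34.5 kcal/mol between them add up to the barrier of 59.3 kcal/mol in electronic energy above the separated molecules at B3LYP-D3(BJ)/def2-SVP in the gas phase. The final entry for this step is a 61.4 kcal/mol barrier in electronic energy above the separated molecules at ωB97M-V/def2-TZVP//B3LYP-D3(BJ)/def2-SVP in the gas phase. The blind forecast of 38.0 kcal/mol for the barrier in electronic energy above the separated molecules at ωB97M-V/def2-TZVP//B3LYP-D3(BJ)/def2-SVP in the gas phase lies 23.4 kcal/mol under the calculated value.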